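We have two bonds to make and none to break: between `CN(C)C(=O)[CH:7]=[N+:3]=[N-:1]` and `c1coc(C[C:5]#[CH:6])n1`, C7 has to bond to one alkyne carbon and N1 to the other. Let us read the atoms as drawn. C7 carries the dimethylamide group and one hydrogen, and it stands at one end of the chain C7, N3, N1. C5 carries the oxazolylmethyl group, and C6 carries only a hydrogen. The alkyne can join that chain in two ways.

In one, C7-C6 and N1-C5 form, and the substituted carbon ends up bonded to nitrogen: `CN(C)C(=O)[CH:7]=[N+:3]=[N-:1].c1coc(C[C:5]#[CH:6])n1>>CN(C)C(=O)[C@@H:7]1[N:3]=[N:1][C:5](Cc2ncco2)=[CH:6]1`. In the other, C7-C5 and N1-C6 form, and the substituted carbon ends up bonded to carbon: `CN(C)C(=O)[CH:7]=[N+:3]=[N-:1].c1coc(C[C:5]#[CH:6])n1>>CN(C)C(=O)[C@H:7]1[N:3]=[N:1][CH:6]=[C:5]1Cc1ncco1`. In each product, C7, N3, N1 and the two alkyne carbons close a ring of five atoms. C7-N3 drops to a single bond, and C5-C6, drawn triple in the alkyne, is drawn double in the ring.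

Here are our questions for the board. How long are the new bonds at each saddle point, and how far have they come? How high is each barrier? Does either path stand apart from the other?

Take the substituted carbon at nitrogen path. Its reacting atoms form a ring of five atoms at the transition state, with the carbonyl group on C7 s-trans. The optimised structure has C7-C6 at 2.20 Å and N1-C5 at 2.29 Å at the transition state of the substituted carbon at nitrogen path. Now, how far have these bonds come? Here by bond order is meant the Wiberg bond order in the IAO basis, at B3LYP-D3(BJ)/def2-SVP. C7-C6 has made 31% of its change in bond order at the transition state of the substituted carbon at nitrogen path, and N1-C5 has made 24% of its change in bond order.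

We turn to the substituted carbon at carbon path, again with a ring of five atoms and again s-trans. The calculation finds C7-C5 at 2.27 Å and N1-C6 at 2.20 Å at the transition state of the substituted carbon at carbon path. C7-C5 has made 29% of its change in bond order, and N1-C6 has made 27% of its change in bond order.

Both paths start from the same two separated molecules, and we can now bring in the energies. The setting, unless another is named: electronic energy, ωB97M-V/def2-TZVP//B3LYP-D3(BJ)/def2-SVP, the gas phase, with a barrier measured from the separated molecules. How high is each barrier? In the calculation, the barrier in electronic energy above the separated molecules at ωB97M-V/def2-TZVP//B3LYP-D3(BJ)/def2-SVP in the gas phase on the substituted carbon at carbon path, 19.5 kcal/mol, and that on the substituted carbon at nitrogen path, 18.5 kcal/mol, are about the same. How wide is the gap between them? The barrier in electronic energy above the separated molecules at ωB97M-V/def2-TZVP//B3LYP-D3(BJ)/def2-SVP in the gas phase of the substituted carbon at nitrogen path and that of the substituted carbon at carbon path lie 1.0 kcal/mol apart, which counts as about the same. Can we name one path over the other? The substituted carbon at nitrogen path and the substituted carbon at carbon path lie too close to name a winner.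

Where on the way to the products do the two transition states stand? The transition state is early in both paths. Within the substituted carbon at carbon path, how do its two new bonds compare? C7-C5 and N1-C6 are about equally far along at the transition state of the substituted carbon at carbon path.

And the two rings at the end of the paths? For these, the reaction energy in electronic energy between the separate, relaxed molecules of the two sides at ωB97M-V/def2-TZVP//B3LYP-D3(BJ)/def2-SVP in the gas phase on the substituted carbon at carbon path, -54.8 kcal/mol, is lower than that on the substituted carbon at nitrogen path, -52.7 kcal/mol. Last on the board is the pair of barriers at the level used for the geometries: the barrier in electronic energy above the separated molecules at B3LYP-D3(BJ)/def2-SVP in the gas phase on the substituted carbon at carbon path, 12.2 kcal/mol, and that on the substituted carbon at nitrogen path, 12.3 kcal/mol, are about the same.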